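Start with the groups on the reacting atoms, as you can read them from the drawing: `O=C(C(F)(F)F)[C@H:3]([C:8]#[CH:2])[O:1][CH:5]=[CH2:7]>>O=C(C(F)(F)F)[CH:3]=[C:8]=[CH:2][CH2:7][CH:5]=[O:1]`. The step drawn here, read from left to right, is a propargyl Claisen-type [3,3]-sigmatropic rearrangement to an allene.

What sits on C3? This atom is a stereocentre with four different neighbours: one hydrogen, a trifluoroacetyl group, the ethynyl unit made of C8 and C2, and the ether oxygen O1. The trifluoroacetyl group carries no label on any of its atoms, and none of its bonds stands among those that change. What sits on the other side of O1? A vinyl group: C5 bears one hydrogen and is double-bonded to C7, a methylene end. At the far end of the alkyne, C2 bears one hydrogen. Now follow the chain from C7 through C5, O1, C3 and C8 to C2: that makes six atoms in one chain, with a double bond at one end and a triple bond at the other.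

Which bonds change? C7-C2 forms, joining the two ends of that chain, and O1-C3 breaks. Four further bonds change their order. C5-O1 rises to a double bond, C3-C8 rises to a double bond, C7-C5 drops to a single bond, and C8-C2 drops from a triple to a double bond. At the saddle point, where the trifluoroacetyl carbonyl group is s-cis to the forming C3-C8 double bond, the reacting atoms form a ring of six atoms.

And what is new in the product? An allene runs through C3, C8 and C2. C3 now bears the trifluoroacetyl group and its hydrogen at one end of the allene, and C2 bears its hydrogen and the methylene C7 at the other. C5 is now an aldehyde carbon, with O1 as its carbonyl oxygen.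

Gas phase, electronic energies, barriers from the reactant at its lowest located minimum; the geometries come from B3LYP-D3(BJ)/def2-SVP. This step's barrier is 23.8 kcal/mol at B3LYP-D3(BJ)/def2-SVP and 30.0 kcal/mol at ωB97M-V/def2-TZVP: it moves by +6.2 kcal/mol. Among the 112 steps of its class computed alike the median move is +4.7 kcal/mol; between +4.0 kcal/mol and +6.5 kcal/mol lie eight of ten: this step lies inside that span. For a next step of this class computed alike: add the class's median to the barrier at B3LYP-D3(BJ)/def2-SVP and allow for 1.8 kcal/mol: in eight of ten or more of these steps the sum lay that near the barrier at ωB97M-V/def2-TZVP. For this step too the sum came within the allowance: 28.5 kcal/mol, 1.5 kcal/mol from its barrier at ωB97M-V/def2-TZVP; taken as it is, the barrier at B3LYP-D3(BJ)/def2-SVP misses that at ωB97M-V/def2-TZVP by 6.2 kcal/mol; this step is itself among the 112 steps counted.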